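`O[C@@]12C[C@H:9]([CH3:5])[C@@H:7]1[CH2:4]2`

A hydroxyl group sits on the ring carbon bonded to both C4 and C7, and a methyl group, C5, sits on C9, in the reaction as drawn: `O[C@@]12C[C@H:9]([CH3:5])[C@@H:7]1[CH2:4]2>>OC1(C[CH:9]=[CH2:5])[CH:4]=[CH:7]1.[H][H]`. In this step, as in every member of its class, a hydrogen-hydrogen bond forms, a carbon-carbon bond breaks, two carbon-hydrogen bonds break and two carbon-carbon single bonds become double bonds; the members are steps that start from one molecule, all from two public data sets and recomputed here. In the steps of one class the same bonds change and the same ones share an atom; the members have at most 8 non-hydrogen atoms.

The reactant is a bicyclic alcohol with five ring carbons. A three-membered ring of C4, C7 and the hydroxyl-bearing carbon shares one bond with a four-membered ring of that carbon, C7, C9 and a methylene carbon. C4 is a ring methylene carrying H4 and one other hydrogen. C7 bears one hydrogen and stands at one end of the shared bond, with the hydroxyl-bearing carbon at the other. C9 bears one hydrogen besides the methyl group and is bonded to the methylene carbon of the four-membered ring. The methyl carbon C5 carries H5 and two other hydrogens.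

C5-H5 breaks and C4-H4 breaks, and the new bond H5-H4 forms, giving a hydrogen molecule as the second product. C9-C7 breaks in the same step, which opens the four-membered ring. C5-C9 rises to a double bond, and C4-C7 rises to a double bond. At the saddle point the reacting atoms form a ring of six atoms. The other product has a double bond in its three-membered ring, and its hydroxyl-bearing carbon now carries an allyl chain ending in a terminal methylene, C5.

B3LYP-D3(BJ)/def2-SVP, gas phase, for energies, geometries and harmonic frequencies alike; in this class one molecule passes through the saddle point, and both barriers count from the minimum at the reactant end of the path. To the electronic barrier is added the change in zero-point energy, the energy that a molecule's vibrations keep even at absolute zero. For this step the calculation gives 92.6 kcal/mol in electronic energy and 85.3 kcal/mol with zero-point energy: its correction is -7.3 kcal/mol. -7.0 kcal/mol is the median correction over 32 of the class's steps, and -7.8 kcal/mol to -5.8 kcal/mol holds four in five of them; the step told here lies inside that range. On a further step of the class take 7.0 kcal/mol off the electronic barrier and keep a margin of 1.2 kcal/mol: that held in at least four of five counted steps. Here: 85.6 kcal/mol with the median correction, 85.3 kcal/mol by the calculation: 0.3 kcal/mol apart, inside the margin. This step's electronic barrier is better taken from ωB97M-V/def2-TZVP, which on the same geometries gives 100.9 kcal/mol.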